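The forecaster could see the structures and which bonds change, but it could see no number from the calculation. The drawing in front of it was `C(C[N:1]1CCCCC1)[C@@](C1CCCC1)(c1ccccc1)O.C([CH2:6][Cl:4])(NC)=O>>C1[N+:1]([CH2:6]C(NC)=O)(CCCC1)CC[C@](c1ccccc1)(C1CCCC1)O.[Cl-:4]`. The step is a substitution of halide by a tertiary amine. On the left stand the substrate, with N1 in its piperidine ring, and the chloroacetamide, with C6 between the amide carbonyl and Cl4. On the right N1 carries four carbon groups and a positive charge, and Cl4 stands alone as chloride. N1-C6 forms and C6-Cl4 breaks.

The forecaster reasoned that two neutral partners give an ion pair here. It expected that only the attraction between the ions, and any nearby help for the chloride, would ease that separation of charge. The forecaster argued that the neighbouring amide carbonyl should lower the barrier compared with a simple alkyl chloride. It reasoned that the hydroxyl group and the amide hydrogen might both help the departing chloride. Against this, the forecaster judged that the long substituted chain on N1 should hinder the attack. It also reasoned that contacts holding the two partners together would have to be given up, and that this should raise the barrier. The forecaster concluded on one figure for the barrier from these opposing effects. It reasoned that chloride must carry substantial negative charge, so C6-Cl4 should be stretched well beyond its normal length at the transition state. It expected N1-C6 to remain noticeably longer than in a finished ammonium ion.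

The neural network potential OrbMol v2 yielded energies and coordinates. In what comes next, the zero is the two partners' complex, in gas-phase electronic energy, save where noted. For this step the calculation returns a 29.5 kcal/mol barrier. The blind guess of 23.0 kcal/mol for the barrier proved 6.5 kcal/mol too low. A single initial conformer lies behind the barrier.

Now the two changing bonds. Wiberg bond orders and charges were taken from GFN2-xTB. The forming and breaking bonds show an N1-C6 bond order of 0.38 in the transition structure and a C6-Cl4 bond order of 0.47. The breaking bond has C6-Cl4 at 1.79 Å at the path's reactant end and C6-Cl4 measuring 2.33 Å in the transition structure. The guess of 2.38 Å for C6-Cl4 ended up 0.05 Å too long. The forming bond has an N1-C6 length of 1.51 Å in the path's last minimum and N1-C6 measuring 2.02 Å at the saddle point. The forecast of 2.02 Å for N1-C6 proved right to the printed digit. The potential approximates ωB97M-V in def2-TZVPD.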